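Which groups sit on or next to the reacting atoms of `O=[S:2]1(=O)[CH2:4][C:5](c2ccco2)=[CH:8][C@H:7]1c1ccccc1>>O=[S:2]=O.c1ccc(/[CH:7]=[CH:8]/[C:5](c2ccco2)=[CH2:4])cc1`? The sulfur atom S2 carries two oxygens and stands in a five-membered ring, bonded to C4 and C7. C4 is a methylene carbon. C7 bears one hydrogen and a phenyl group, and it is the one stereocentre drawn in the ring. Next to C4 stands C5, which bears a furan ring, joined through the furan carbon beside its oxygen. Next to C7 stands C8, which bears one hydrogen and is joined to C5 by the ring's double bond.

As drawn, from left to right, this step is a cheletropic loss of sulfur dioxide from a 3-sulfolene to a diene.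

What stands on the product side? There are two separate molecules: sulfur dioxide, `O=[S:2]=O`, which holds S2 and its two oxygens, and the diene `[CH2:4]=[C:5](/[CH:8]=[CH:7]/c1ccccc1)c1ccco1`, an open chain of C4, C5, C8 and C7 with the furan ring on C5 and the phenyl group on C7.

Which bonds are gone? C4-S2 breaks and C7-S2 breaks, and the five-membered ring is open.

Which bonds are new? C4-C5 rises to a double bond, and C8-C7 rises to a double bond. C5-C8 drops to a single bond and links the two double bonds. No pair of atoms is bonded here that was unbonded in the reactant.

What becomes of the stereocentre? C7 now has three partners, C8, a hydrogen and the phenyl group, and the C8-C7 double bond is drawn trans.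

The comparison is of electronic energies in the gas phase; a reaction energy is the difference between the separate, relaxed molecules of the two sides; only the level of the energy changes: the geometries are those of B3LYP-D3(BJ)/def2-SVP.

This step's reaction energy reads 0.2 kcal/mol at B3LYP/def2-SVP and 9.0 kcal/mol at B3LYP-D3(BJ)/def2-SVP; that is a shift of +8.8 kcal/mol.

Among the 493 steps counted for this class, the median shift is +7.6 kcal/mol, with eight of ten between +6.3 kcal/mol and +10.1 kcal/mol; this step is among those counted and lies inside that span.

Given a further step of the class, add 7.6 kcal/mol to the value at B3LYP/def2-SVP, and the result estimates its reaction energy at B3LYP-D3(BJ)/def2-SVP, with a margin of 2.5 kcal/mol, as far as that span reaches from the median; the margin is on the shift between the two levels alone, not on how accurate either level is.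

This step by the rule: 0.2 kcal/mol plus 7.6 kcal/mol comes to 7.8 kcal/mol; the value computed at B3LYP-D3(BJ)/def2-SVP is 9.0 kcal/mol; 1.2 kcal/mol apart, inside the margin. With the geometries unchanged, a better level, ωB97M-V/def2-TZVP, gives this step a reaction energy of +17.7 kcal/mol.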